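`[CH:4]#[N+:1][CH2-:7].CCOC[C:6]#[CH:9]`

The ring to watch has five atoms: C4, N1 and C7 from the nitrile ylide, C6 and C9 from the alkyne, in `[CH:4]#[N+:1][CH2-:7].CCOC[C:6]#[CH:9]>>CCOC[C:6]1=[CH:9][CH2:7][N:1]=[CH:4]1`. As drawn, from left to right, this step is a 1,3-dipolar cycloaddition of a nitrile ylide to an alkyne. Read the drawing from left to right. C4 is the carbon with one hydrogen at the end of the triple bond to N1, and C7 is the methylene end on the other side of that nitrogen. C6 bears the ethoxymethyl group, and C9 is the alkyne end with its hydrogen. Two bonds form, C4-C6 and C7-C9, and they close the ring. As drawn, C4-N1 goes from triple on the left to double on the right, and C6-C9 does the same.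

Anyone planning this reaction wants one number for the climb to the saddle point. But one number measured from where? Do we start with the two molecules apart, or with the pair already sitting together in a complex? And how far does the figure move when the same structures are handed to another method?

Barriers are counted from the separated molecules; unless something else is named they are given in electronic energy, in the gas phase, at ωB97M-V/def2-TZVP//B3LYP-D3(BJ)/def2-SVP. On that footing the calculation gives a 9.0 kcal/mol barrier at ωB97M-V/def2-TZVP//B3LYP-D3(BJ)/def2-SVP in the gas phase, in electronic energy, above the separated molecules. The complex is the minimum at the reactant end of the path, a starting point of its own. Counted from there, the same saddle point carries a 10.5 kcal/mol barrier at ωB97M-V/def2-TZVP//B3LYP-D3(BJ)/def2-SVP in the gas phase, in electronic energy, above the complex of the two partners. How far apart do the two zeros lie? Counted from the complex of the two partners the barrier in electronic energy at B3LYP-D3(BJ)/def2-SVP in the gas phase is 4.7 kcal/mol higher than counted from the separated molecules. One caution: in a basis of this size each partner borrows the other's basis functions once the two are close, which lowers the complex and the transition state by a few kcal/mol against the separated molecules (basis-set superposition).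

Now the method. Which figures come out when only the energy calculation changes? With the saddle point and the minima on both sides kept as optimised at B3LYP-D3(BJ)/def2-SVP, the barrier in electronic energy above the separated molecules in the gas phase comes to 6.0 kcal/mol at B3LYP-D3(BJ)/def2-SVP, 4.7 kcal/mol at B3LYP-D3(BJ)/6-31G(d), 10.4 kcal/mol at ωB97X-D/def2-TZVP and 9.0 kcal/mol at ωB97M-V/def2-TZVP. Set against the geometry's own level, from B3LYP-D3(BJ)/def2-SVP to B3LYP-D3(BJ)/6-31G(d)//B3LYP-D3(BJ)/def2-SVP the barrier, counted from the separated molecules, falls by 1.3 kcal/mol; both barriers are in electronic energy in the gas phase. On the same comparison, from B3LYP-D3(BJ)/def2-SVP to ωB97X-D/def2-TZVP//B3LYP-D3(BJ)/def2-SVP the barrier, counted from the separated molecules, rises by 4.4 kcal/mol; both barriers are in electronic energy in the gas phase.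

Where does the step lead? It ends in the ring of `CCOC[C:6]1=[CH:9][CH2:7][N:1]=[CH:4]1`, with a double bond between C4 and N1 and another between C6 and C9. The step shows a -87.8 kcal/mol reaction energy at B3LYP-D3(BJ)/def2-SVP in the gas phase, in electronic energy, between the minima at the two ends of the path. It also shows a -93.0 kcal/mol reaction energy at ωB97M-V/def2-TZVP//B3LYP-D3(BJ)/def2-SVP in the gas phase, in electronic energy, between the minima at the two ends of the path.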